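`C[C:2]([CH3:8])=[C:3](c1ccc(C#N)cc1)[CH:1]=[O:4]`

Which bonds have to be made and broken? Look at H8-O4 and H8-C8 in the reaction as drawn: `C[C:2]([CH3:8])=[C:3](c1ccc(C#N)cc1)[CH:1]=[O:4]>>C[C:2](=[CH2:8])/[C:3](c1ccc(C#N)cc1)=[CH:1]\[OH:4]`. As drawn, from left to right, this step is a [1,5] sigmatropic shift of hydrogen from a methyl group, cis to the carbonyl group, to the oxygen of an enone or enal, giving a dienol. What is the reactant? It is an enal: C1 is the aldehyde carbon, double-bonded to O4, bearing one hydrogen and joined to C3. C3 carries a phenyl ring with a cyano group para to C3, and a double bond joins C3 to C2. C2 carries two methyl groups; one of them is C8, and H8 is one of its three hydrogens. What happens at these atoms? H8-C8 breaks and H8-O4 forms. Between those two ends, C8-C2 rises to a double bond, C2-C3 drops to a single bond, C3-C1 rises to a double bond, and C1-O4 drops to a single bond. What is new in the dienol? C1 now bears a hydroxyl group, C8 is a methylene end on C2, and two carbon-carbon double bonds stand on either side of the single bond C2-C3. B3LYP-D3(BJ)/def2-SVP, gas phase, for energies, geometries and harmonic frequencies alike; in this class one molecule passes through the saddle point, and both barriers count from the reactant at its lowest located minimum. No vibration is ever at rest; what all of them keep at absolute zero is the zero-point energy, and its change enters the barrier. A correction of -2.5 kcal/mol leads from this step's barrier of 25.0 kcal/mol in electronic energy to 22.5 kcal/mol with zero-point energy. The median of the corrections over 225 counted steps of this class is -2.6 kcal/mol; between -2.8 kcal/mol and -2.5 kcal/mol lie four of five; the step told here lies at the upper end of that range. To estimate a further step of this class, take 2.6 kcal/mol off its electronic barrier and expect to be within 0.2 kcal/mol, as for at least four in five counted steps. Here: 25.0 kcal/mol less 2.6 kcal/mol leaves 22.4 kcal/mol, against 22.5 kcal/mol computed: 0.1 kcal/mol apart, inside the margin.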